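`C[C:7]([O:8][CH2:3][C:5](c1cccc([N+](=O)[O-])c1)=[CH2:9])=[S:1]`

Take S1-C9, the bond that has to be made, and O8-C3, the bond that has to be broken, in `C[C:7]([O:8][CH2:3][C:5](c1cccc([N+](=O)[O-])c1)=[CH2:9])=[S:1]>>C[C:7](=[O:8])[S:1][CH2:9][C:5](c1cccc([N+](=O)[O-])c1)=[CH2:3]`. The step drawn here, read from left to right, is a [3,3] rearrangement of an O-allylic thiono compound to the S-allylic thiolo compound, drawn as one step. What do you have on the left? C7 is a thiocarbonyl carbon, with a double bond to S1 and a single bond to O8. O8 links it to an allylic chain of three carbons, C3, C5 and C9, and the double bond of that chain lies between C5 and C9. What do you have on the right? You have a carbonyl compound with the same atoms joined anew: C7-O8 rises to a double bond, and S1-C7 drops to a single bond. In the chain, C3-C5 rises to a double bond, and C5-C9 drops to a single bond. Which end of the chain does sulfur hold? It holds C9, the end opposite C3, the carbon that held O8 on the left. Which atoms take part? S1, C7, O8, C3, C5 and C9 do: at the transition state they form a ring of six atoms, in a chair. And what sits on these atoms, on either side of the arrow? C7 carries a methyl group. C5 carries a phenyl ring with a nitro group in the meta position. C3 and C9 are methylene carbons, each with two hydrogens. Electronic energies in the gas phase are used throughout; a reaction energy is the difference between the reactant and the product, each at its lowest located minimum; the geometries come from B3LYP-D3(BJ)/def2-SVP and stay the same at both levels. The reaction energy of this step is -13.4 kcal/mol at B3LYP-D3(BJ)/def2-SVP, -14.8 kcal/mol at B3LYP-D3(BJ)/def2-TZVP, a shift of -1.4 kcal/mol. In this class, with 367 steps counted, the shift has its median at -2.3 kcal/mol; -2.7 kcal/mol to -1.8 kcal/mol holds eight of ten; this step is among those counted and lies over that span. With a further step of this class in hand, the estimate of the reaction energy at B3LYP-D3(BJ)/def2-TZVP is the value at B3LYP-D3(BJ)/def2-SVP less 2.3 kcal/mol, give or take 0.5 kcal/mol, as far as that span reaches from the median; it is the shift's spread that the margin measures: how near either level comes to the true value is another matter. This step by the rule: -13.4 kcal/mol less 2.3 kcal/mol comes to -15.7 kcal/mol, where B3LYP-D3(BJ)/def2-TZVP gives -14.8 kcal/mol, 0.9 kcal/mol away, outside the margin; taken over unchanged, the value at B3LYP-D3(BJ)/def2-SVP would lie 1.4 kcal/mol from the one at B3LYP-D3(BJ)/def2-TZVP.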